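`[H]/[N:3]=[C:7](C)/[C:1](O)=[C:2](/C)O.[H][H]`

Notes to self on the ring in which the bonds change: at the saddle point the reacting atoms N3, C7, C1, C2, Ha and Hb form a ring of six atoms. The whole step is `[H]/[N:3]=[C:7](C)/[C:1](O)=[C:2](/C)O.[H][H]>>C/[C:7]([NH2:3])=[C:1](/O)[CH:2](C)O`. The partners are `[H]/[N:3]=[C:7](C)/[C:1](O)=[C:2](/C)O` and `[H][H]`. Reading along the chain of the imine partner: N3 is doubly bonded to C7, C7 is singly bonded to C1, and C1 is doubly bonded to C2. Dihydrogen adds across the two ends of this chain. C2-Ha forms and N3-Hb forms, while Ha-Hb breaks. Inside the chain, C7-N3 drops to a single bond, C1-C7 rises to a double bond, and C2-C1 drops to a single bond. The product is `C/[C:7]([NH2:3])=[C:1](/O)[CH:2](C)O`, with an amino group on C7 and a new hydrogen on C2.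

The saddle point and the minima on both sides were optimised at B3LYP-D3(BJ)/def2-SVP; every other level here is a single point on those geometries. Convention for everything below: energies are given in electronic energy at B3LYP-D3(BJ)/def2-SVP in the gas phase, unless something else is named, and a barrier is counted from the separated molecules.

Questions to keep open while reading on. How high is the barrier for splitting dihydrogen across this chain? By how much does the number differ when the energy is taken at another level?

Shifts before absolute values. For this saddle point, going from B3LYP-D3(BJ)/def2-SVP to M06-2X/def2-TZVP//B3LYP-D3(BJ)/def2-SVP, in electronic energy in the gas phase, raises the barrier, counted from the separated molecules, by 5.7 kcal/mol. For the other single-point level, going from B3LYP-D3(BJ)/def2-SVP to ωB97M-V/def2-TZVP//B3LYP-D3(BJ)/def2-SVP, in electronic energy in the gas phase, raises the barrier, counted from the separated molecules, by 4.7 kcal/mol.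

Now the barriers themselves, levels in the same order. The calculation finds that on the geometries optimised at B3LYP-D3(BJ)/def2-SVP, the saddle point's and those of the minima on both sides, the barrier in electronic energy above the separated molecules in the gas phase comes to 56.3 kcal/mol at B3LYP-D3(BJ)/def2-SVP, 62.0 kcal/mol at M06-2X/def2-TZVP and 60.9 kcal/mol at ωB97M-V/def2-TZVP.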